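The bonds to be made and broken, named by their atom labels, are read from the drawing: `C[C:6](=[O:4])[N-:7][N+:2]#[C:1]c1ccc(OC(F)(F)F)cc1>>C[c:6]1[o:4][c:1](-c2ccc(OC(F)(F)F)cc2)[n:2][n:7]1`. The step drawn here, read from left to right, is a ring closure of an N-acyl nitrile imine to a 1,3,4-oxadiazole. C1-O4 is the one bond that has to be made, and no bond has to be broken outright. The starting molecule is an open chain that carries two formal charges. At one end stands an acetyl group: C6 bears a methyl group, is double-bonded to O4 and is singly bonded to N7. N7 carries the negative charge and is joined to N2, which carries the positive charge. N2 is triple-bonded to C1, and C1 bears a benzene ring with a trifluoromethoxy group in the para position. The chain O4, C6, N7, N2, C1 has five atoms, with O4 and C1 at its two ends. C1-O4 closes this chain. In the same step, C6-O4 drops to a single bond, N7-C6 rises to a double bond, and C1-N2 drops to a double bond. What is new in the product is a neutral five-membered ring with both formal charges gone: O4 now links C1 and C6, C1 bears O4, N2 and the substituted benzene ring, and C6 bears O4, N7 and the methyl group. One level throughout, B3LYP-D3(BJ)/def2-SVP, gas phase, geometries and harmonic frequencies included; in this class one molecule passes through the saddle point; each barrier is taken from the reactant at its lowest located minimum. At absolute zero the vibrations still hold energy, the zero-point energy; its change up to the saddle point corrects the electronic barrier. This step's barrier is 5.9 kcal/mol in electronic energy and 5.6 kcal/mol with zero-point energy: a correction of -0.3 kcal/mol. Among 102 steps of this class the correction runs from -0.5 kcal/mol to -0.3 kcal/mol in four cases of five, with -0.4 kcal/mol as its median; the step told here lies at the upper end of that range. An estimate for a further step of the class: its electronic barrier with 0.4 kcal/mol taken off, give or take 0.1 kcal/mol; at least four counted steps in five bear that out. What the median correction gives here, 5.5 kcal/mol, misses the computed 5.6 kcal/mol by 0.1 kcal/mol: inside the margin.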